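How do the two new bonds of the ring in this step grow, how far have they come at the transition state, and what does the step cost?

The step as drawn is `C[CH:8]=[N+:5]=[N-:7].CC[CH:3]=[S:2]>>CC[C@@H:3]1[N:7]=[N:5][C@@H:8](C)[S:2]1`. As drawn, from left to right, this step is a 1,3-dipolar cycloaddition of a diazo compound to a thiocarbonyl group. Partner A is `C[CH:8]=[N+:5]=[N-:7]`, which bears N5, N7 and C8, and partner B is `CC[CH:3]=[S:2]`, which bears S2 and C3.

Start with the structures. In partner A, C8 carries a methyl group and a hydrogen and is double-bonded to N5, which is double-bonded to the terminal N7. In partner B, C3 carries an ethyl group and a hydrogen and is double-bonded to S2. The product is a five-membered ring running through C3, N7, N5, C8 and S2. Two bonds form: C8-S2 and N7-C3. C8-N5 drops to a single bond, and S2-C3 drops to a single bond. N5-N7 is drawn double on both sides.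

Bond orders are Wiberg bond orders in the IAO basis and charges are IAO charges, at B3LYP-D3(BJ)/def2-SVP. Three questions are open. Do C8-S2 and N7-C3 grow at one pace, or does one of them run ahead? Where between reactant and product does the transition state lie? Which partner gives electrons on the way?

The calculated saddle point is a ring of five reacting atoms, with a single imaginary frequency of 301i cm-1. Its two new contacts come to 2.50 Å for C8-S2 and 2.28 Å for N7-C3 at the transition state, against C8-S2 measuring 1.85 Å at the product end of the path and N7-C3 measuring 1.47 Å. On the pace of the two bonds, the bond order of C8-S2 at the transition state, 0.30, and that of N7-C3, 0.30, are about the same. C8-S2 has covered 28% of the way to its product bond order at the transition state, and N7-C3 has covered 27% of the way to its product bond order. C8-S2 and N7-C3 are about equally far along at the transition state, and along the path C8-S2 and N7-C3 change together. The optimised structure has a synchronicity of 0.97 at the transition state. Along the path the bonds change in one stage. Among the drawn multiple bonds, the same structure shows a C8-N5 bond order of 1.35 at the transition state, an S2-C3 bond order of 1.59 and an N5-N7 bond order of 2.27. The transition state is early.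

Now the direction of electron flow. Partner A has given up 0.18 e of charge at the transition state, and partner B has taken up 0.18 e of charge at the transition state. Of the two orbital pairings between the partners, the gap from the HOMO of partner B to the LUMO of partner A at B3LYP-D3(BJ)/def2-SVP, 4.8 eV, is larger than the gap from the HOMO of partner A to the LUMO of partner B at B3LYP-D3(BJ)/def2-SVP, 3.6 eV.

How high is the climb, and where does the step end? What follows is electronic energy at ωB97M-V/def2-TZVP on geometries from B3LYP-D3(BJ)/def2-SVP in the gas phase wherever nothing else is named, with each barrier counted from the separated molecules. The calculation gives a 0.5 kcal/mol barrier in electronic energy above the separated molecules at ωB97M-V/def2-TZVP//B3LYP-D3(BJ)/def2-SVP in the gas phase. For the same saddle point it also gives a 5.0 kcal/mol barrier in electronic energy above the complex of the two partners at ωB97M-V/def2-TZVP//B3LYP-D3(BJ)/def2-SVP in the gas phase. The computed step ends with a reaction energy of -41.7 kcal/mol in electronic energy between the separate, relaxed molecules of the two sides at ωB97M-V/def2-TZVP//B3LYP-D3(BJ)/def2-SVP in the gas phase.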